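Let us begin with what stays the same. In both reactions the starting material is a five-membered ring with two adjacent carbonyl groups, a methyl group on the ring nitrogen and an ester group on a ring carbon. The step is the same too, and you can read it off the drawing, here for the 2-fluorophenyl member: `COC(=O)[C:1]1=[C:4](c2ccccc2F)[N:9](C)[C:3](=[O:2])[C:5]1=[O:6]>>COC(=O)[C:1](/[C:4](c1ccccc1F)=[N:9]/C)=[C:5]=[O:6].[C-:3]#[O+:2]`. What happens to the ring? N9-C3 breaks and C3-C5 breaks, and C3 leaves with O2 as carbon monoxide, with C3-O2 rising to a triple bond. In the open chain that remains, N9-C4 rises to a double bond, C5-C1 rises to a double bond, and C1-C4 drops to a single bond.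

So what is different? The group on C4: 2-fluorophenyl in one member, 3-furyl in the other, as in `COC(=O)[C:1]1=[C:4](c2ccoc2)[N:9](C)[C:3](=[O:2])[C:5]1=[O:6]`. Where does it sit relative to the reacting atoms? C4 keeps its neighbours, and N9, bonded to it, is one end of the breaking bond N9-C3. Does a change at that position reach the barrier? Does it touch the two breaking bonds, or the charges on the atoms they join? And does it touch the energy at the end of the step?

Unless something else is named, an energy here is an electronic energy at ωB97M-V/def2-TZVP on geometries from B3LYP-D3(BJ)/def2-SVP in the gas phase, and a barrier is counted from the reactant at its lowest located minimum. Here the calculation finds that from the 2-fluorophenyl member to the 3-furyl member the barrier in electronic energy above the reactant at its lowest located minimum at ωB97M-V/def2-TZVP//B3LYP-D3(BJ)/def2-SVP in the gas phase goes up by 1.9 kcal/mol, from 42.7 kcal/mol to 44.6 kcal/mol.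

Now look at each member's transition state. Bond orders are Wiberg bond orders in the IAO basis and charges are IAO charges, at B3LYP-D3(BJ)/def2-SVP. How far along the path does it stand? The transition state is late in both members. Start with N9-C3, the breaking bond next to the group, then go on to C3-C5, and keep an eye on the charges on N9, C3 and C5. In the optimised structures, the two members are about the same in the N9-C3 distance, the C3-C5 distance, the charge on N9, the charge on C3 and the charge on C5, all at the transition state.

Where does the step end, once carbon monoxide has gone? The computed result is that the reaction energy in electronic energy between the separate, relaxed molecules of the two sides at ωB97M-V/def2-TZVP//B3LYP-D3(BJ)/def2-SVP in the gas phase for the 2-fluorophenyl member, 28.4 kcal/mol, is lower than that for the 3-furyl member, 30.9 kcal/mol.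

One last look at the barriers, and you can judge for yourself how far the effect hangs on the method: in the calculation, the barrier in electronic energy above the reactant at its lowest located minimum at B3LYP-D3(BJ)/def2-SVP in the gas phase for the 3-furyl member, 48.5 kcal/mol, is higher than that for the 2-fluorophenyl member, 45.4 kcal/mol.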